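`COC(=O)[C:6]1=[C:11](C(F)(F)F)[C@:9]2(F)[C:8](=O)[O:2][C@H:5]1[CH:10]=[CH:3]2`

I start with the drawing. C6 carries the ester group and C11 the trifluoromethyl group, and a double bond joins those two atoms. C9 is a bridgehead with a fluorine on it, bonded to C11, to C3 and to the lactone carbonyl carbon C8. C5 is the other bridgehead, with one hydrogen, bonded to C6, to C10 and to the lactone oxygen O2. C10 and C3 share the second double bond. Now I write the step down: `COC(=O)[C:6]1=[C:11](C(F)(F)F)[C@:9]2(F)[C:8](=O)[O:2][C@H:5]1[CH:10]=[CH:3]2>>O=[C:8]=[O:2].COC(=O)[c:6]1[cH:5][cH:10][cH:3][c:9](F)[c:11]1C(F)(F)F`. As drawn, from left to right, this step is a retro-Diels-Alder loss of carbon dioxide from the bicyclic adduct of a 2-pyrone and an alkyne.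

What changes? C5-O2 breaks. C9-C8 breaks. C8 and O2 leave as carbon dioxide, `O=C=O`. The ring of C5, C6, C11, C9, C3 and C10 remains with its six atoms and becomes the benzene ring of `COC(=O)c1cccc(F)c1C(F)(F)F`. I commit to that.

How far down should this go? The forecaster reasoned that forming a benzene ring and a very stable triatomic fragment should make the step downhill in electronic energy alone. How high is the climb? The forecaster thought the trifluoromethyl and ester groups would withdraw from the diene portion and raise the barrier slightly. It reasoned that the stabilisation from the developing benzene ring should outweigh that rise.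

What follows is electronic energy at ωB97M-V/def2-TZVP on geometries from B3LYP-D3(BJ)/def2-SVP in the gas phase wherever nothing else is named, with each barrier counted from the reactant at its lowest located minimum.

The calculation gives a 20.5 kcal/mol barrier in electronic energy above the reactant at its lowest located minimum at ωB97M-V/def2-TZVP//B3LYP-D3(BJ)/def2-SVP in the gas phase. As for that height, the blind forecast of 27.0 kcal/mol for the barrier in electronic energy above the reactant at its lowest located minimum at ωB97M-V/def2-TZVP//B3LYP-D3(BJ)/def2-SVP in the gas phase came out 6.5 kcal/mol too high.

Now I walk through the kinds of energy at this saddle point. Zero-point energy is my first correction: the calculation finds an 18.9 kcal/mol barrier in electronic energy with zero-point energy above the reactant at its lowest located minimum at ωB97M-V/def2-TZVP//B3LYP-D3(BJ)/def2-SVP in the gas phase. The enthalpy of activation is the heat that must go in to carry a mole of reactant to the saddle point at constant pressure. Enthalpy comes out as an 18.9 kcal/mol barrier in enthalpy above the reactant at its lowest located minimum at ωB97M-V/def2-TZVP//B3LYP-D3(BJ)/def2-SVP in the gas phase. Harmonic free energy brings a 19.2 kcal/mol barrier in free energy (harmonic, 1 atm) above the reactant at its lowest located minimum at ωB97M-V/def2-TZVP//B3LYP-D3(BJ)/def2-SVP in the gas phase. Going from electronic energy to free energy (harmonic, 1 atm) at B3LYP-D3(BJ)/def2-SVP in the gas phase lowers the barrier, counted from the reactant at its lowest located minimum, by 1.3 kcal/mol. Treating the low modes after Grimme yields an 18.9 kcal/mol barrier in free energy (low modes after Grimme, 1 atm) above the reactant at its lowest located minimum at ωB97M-V/def2-TZVP//B3LYP-D3(BJ)/def2-SVP in the gas phase. Going from electronic energy to free energy (low modes after Grimme, 1 atm) at B3LYP-D3(BJ)/def2-SVP in the gas phase lowers the barrier, counted from the reactant at its lowest located minimum, by 1.6 kcal/mol. I change the standard state now, and the harmonic treatment shows a 19.2 kcal/mol barrier in free energy (harmonic, 1 M) above the reactant at its lowest located minimum at ωB97M-V/def2-TZVP//B3LYP-D3(BJ)/def2-SVP in the gas phase. With the low modes after Grimme, the same switch leaves an 18.9 kcal/mol barrier in free energy (low modes after Grimme, 1 M) above the reactant at its lowest located minimum at ωB97M-V/def2-TZVP//B3LYP-D3(BJ)/def2-SVP in the gas phase.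

Where does the step lead? The calculation reports a reaction energy of -51.3 kcal/mol in electronic energy between the minima at the two ends of the path at ωB97M-V/def2-TZVP//B3LYP-D3(BJ)/def2-SVP in the gas phase. The path also shows a reaction energy of -56.7 kcal/mol in electronic energy between the minima at the two ends of the path at B3LYP-D3(BJ)/def2-SVP in the gas phase. The separate molecules give a reaction energy of -47.3 kcal/mol in electronic energy between the separate, relaxed molecules of the two sides at ωB97M-V/def2-TZVP//B3LYP-D3(BJ)/def2-SVP in the gas phase. The blind forecast of -50.0 kcal/mol for the reaction energy in electronic energy between the separate, relaxed molecules of the two sides at ωB97M-V/def2-TZVP//B3LYP-D3(BJ)/def2-SVP in the gas phase came out 2.7 kcal/mol too low.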